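`C[N+:4](=[CH2:9])[CH2-:6].Brc1ccc([C:5]#[CH:3])cc1`

The ring in which the bonds change holds five atoms, C9, N4, C6, C5 and C3, in the reaction `C[N+:4](=[CH2:9])[CH2-:6].Brc1ccc([C:5]#[CH:3])cc1>>C[N:4]1[CH2:9][CH:3]=[C:5](c2ccc(Br)cc2)[CH2:6]1`. The step drawn here, read from left to right, is a 1,3-dipolar cycloaddition of an azomethine ylide to an alkyne.

Take the partners one at a time. In `[CH2:9]=[N+:4]([CH2-:6])C`, N4 carries a methyl group and a formal positive charge. It has a double bond to C9 and a single bond to C6, and C6 carries the formal negative charge. Both C9 and C6 are methylene ends, each with two hydrogens, and they are joined to each other only through N4.

In `[CH:3]#[C:5]c1ccc(Br)cc1`, C3 is the terminal carbon of the alkyne and keeps its hydrogen. C5 bears the bromophenyl group and keeps it too. The two carbons of the triple bond therefore carry different groups, and the drawing says which end goes where: C3 is joined to C9, and C5 is joined to C6.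

Two bonds form, C9-C3 and C6-C5. C9-N4 drops to a single bond. C3-C5 is a triple bond in the alkyne and a double bond in `C[N:4]1[CH2:9][CH:3]=[C:5](c2ccc(Br)cc2)[CH2:6]1`, where N4 still has its methyl group and the formal charges are gone. N4-C6 is drawn as a single bond on both sides.

That much comes from the drawing. Energies and distances along the path come from the calculation, and two conventions apply to them. Read every energy as electronic energy at B3LYP-D3(BJ)/def2-SVP in the gas phase unless the sentence names something else, and every barrier as measured from the complex of the two partners. By bond order is meant the Wiberg bond order in the IAO basis.

Where on the path does the transition state lie? The transition state comes at 18% of the stretch of the path in which the bonds change.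

How far have the bond changes come at the transition state? Judged by how far the bond changes have come at the transition state, 14% on average (under 40% early, over 60% late), the transition state is early; the per cent of the stretch says where it lies on the way, which is another measure.

The atoms to look at now are C9 with C3, and C6 with C5. Once 18% of the stretch of the path in which the bonds change lies behind, the electronic energy at B3LYP-D3(BJ)/def2-SVP in the gas phase has come to 1.5 kcal/mol above the complex of the two partners; C9-C3 measures 2.47 Å (bond order 0.21), C6-C5 measures 2.66 Å (0.14).

How high is the barrier? The calculation gives a 1.5 kcal/mol barrier above the complex of the two partners, in electronic energy at B3LYP-D3(BJ)/def2-SVP in the gas phase. Beside it stands a 3.0 kcal/mol barrier above the complex of the two partners, in electronic energy at ωB97M-V/def2-TZVP//B3LYP-D3(BJ)/def2-SVP in the gas phase.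

What lengths do C9-C3 and C6-C5 reach toward the close of the stretch? Once 98% of the stretch of the path in which the bonds change lies behind, the electronic energy at B3LYP-D3(BJ)/def2-SVP in the gas phase has come to 64.5 kcal/mol below the complex of the two partners; C9-C3 measures 1.55 Å (bond order 0.99), C6-C5 measures 1.59 Å (0.94). From the point at 98% of that stretch the energy has 16.2 kcal/mol yet to fall to the minimum at the product end of the path. The whole path comes to a -80.7 kcal/mol reaction energy between the minima at the two ends of the path, in electronic energy at B3LYP-D3(BJ)/def2-SVP in the gas phase.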